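The forecaster could see the two drawn molecules, the list of bonds that change, and the conditions of the calculation. It could see no energy, no length and no bond order. The step is `[H]/[N:1]=[N:4]/C=C.C[CH:8]=[CH2:9]>>C[C:8]#[CH:9].C=C[NH:4][NH2:1]`, and partner A is `[CH2:9]=[CH:8]C`, which bears H8, H9, C8 and C9, and partner B is `[H]/[N:1]=[N:4]/C=C`, which bears N1 and N4. Read off the drawings, two hydrogens leave neighbouring carbons and arrive on neighbouring nitrogens. C8-H8 breaks and C9-H9 breaks, while H8-N4 forms and H9-N1 forms. The six reacting atoms C8, H8, N4, N1, H9 and C9 close a ring at the saddle point. On the carbon side the drawn double bond becomes a triple bond in `C#CC`; on the nitrogen side the drawn double bond becomes a single bond in `C=CNN`.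

From these structures the forecaster reasoned that the step would run against its thermochemistry. It argued that turning a carbon-carbon double bond into a triple bond should cost more than the nitrogen-nitrogen double bond gives back on becoming single. It also held that the two new bonds from nitrogen to hydrogen should be weaker than the two vinylic bonds from carbon to hydrogen that are given up. The barrier was therefore expected to exceed the energy cost of the reaction by the intrinsic cost of the cyclic transfer. The forecaster thought that neither the methyl group on C8 nor the vinyl group on N4 would help a neutral transfer of two hydrogens. On the geometry, the forecaster reasoned that a step so costly in energy should have a transition state close to the products. It expected the bonds from carbon to hydrogen to be largely broken there, and it expected the bonds from nitrogen to hydrogen to be close to their final lengths. C8-H8 was thus expected to be stretched beyond its normal length, and H9-N1 was expected to stand only somewhat beyond a finished bond of its kind.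

The geometry of the calculation comes before its energies. The starting values are C8-H8 at 1.10 Å at the reactant end of the path and C9-H9 at 1.09 Å. The saddle point shows 1.25 Å for H8-N4 and 1.23 Å for H9-N1 and 1.39 Å for C8-H8 and 1.42 Å for C9-H9 at the transition state. The end of the path has H8-N4 at 1.02 Å at the product end of the path and H9-N1 at 1.02 Å. How far each bond has gone is a matter of bond orders, for which the bond orders are of Wiberg's kind, in the IAO basis and the charges are IAO charges, at B3LYP-D3(BJ)/def2-SVP. By that gauge, on average the four forming and breaking bonds stand at 59% of their change in bond order at the transition state, and H8-N4, H9-N1, C8-H8 and C9-H9 are about equally far along at the transition state. The two backbone bonds of the ring show a bond order of 2.29 for C8-C9 at the transition state and a bond order of 1.29 for N4-N1. As for the course of the path, along the path the bonds change in one stage.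

For the energies, the level is ωB97M-V/def2-TZVP//B3LYP-D3(BJ)/def2-SVP in the gas phase and the energies are given in electronic energy, unless something else is named; a barrier is counted from the complex of the two partners. The calculation gives a 57.7 kcal/mol barrier in electronic energy above the complex of the two partners at ωB97M-V/def2-TZVP//B3LYP-D3(BJ)/def2-SVP in the gas phase. It also gives a reaction energy of 13.7 kcal/mol in electronic energy between the minima at the two ends of the path at ωB97M-V/def2-TZVP//B3LYP-D3(BJ)/def2-SVP in the gas phase. Where the cost arises can be asked of the two partners separately: the 63.8 kcal/mol of electronic energy to distort partner A, the 7.4 kcal/mol of electronic energy to distort partner B and the electronic interaction energy of -25.1 kcal/mol between them add up to the barrier of 46.1 kcal/mol in electronic energy above the separated molecules at B3LYP-D3(BJ)/def2-SVP in the gas phase.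

The guesses can now be taken one by one. On the height of the saddle point, the blind forecast of 55.0 kcal/mol for the barrier in electronic energy above the complex of the two partners at ωB97M-V/def2-TZVP//B3LYP-D3(BJ)/def2-SVP in the gas phase came out 2.7 kcal/mol too low. On the breaking bond at the methyl-bearing carbon, the blind forecast of 1.42 Å for C8-H8 at the transition state came out 0.03 Å too long, which counts as a hit. On the forming bond at the terminal nitrogen, the forecast of 1.28 Å for H9-N1 came out 0.05 Å too long, which counts as a hit. On the place of the saddle point along the path, the blind forecast that the transition state would be late does not hold: this is a central transition state.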